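`CC(C)[N+:5](=[CH2:8])[CH-:9][C:1](C)=[C:2](C)[CH3:3]>>CC(C)[N:5]([CH3:8])/[CH:9]=[C:1](/C)[C:2](C)=[CH2:3]`

`C[C:1]([CH-:9][N+:5](c1cccnc1)=[CH2:8])=[C:2](C)[CH3:3]>>C/[C:1](=[CH:9]/[N:5](c1cccnc1)[CH3:8])[C:2](C)=[CH2:3]`

Read from left to right, both reactions drawn here are of one class: each is a [1,6] shift of hydrogen from a methyl group, cis to the dipole on the far carbon of the vinyl group, to the methylene end of a vinyl azomethine ylide, giving an N-methyl-1-aminodiene.

The single change between the two structures is the group on N5: the isopropyl member has an isopropyl group there, bonded through its central carbon, and the 3-pyridyl member has a 3-pyridyl ring, bonded through a ring carbon. The rest of the two reactants is the same. N5 carries the positive charge and is double-bonded to the methylene carbon C8. Its other chain neighbour is C9, which bears one hydrogen and the negative charge. C9 is joined to C1, which bears a methyl group and is double-bonded to C2. C2 bears two methyl groups, and one of them is C3, the carbon that holds H3.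

In both members the H3-C3 bond breaks and the H3-C8 bond forms. In the same step, C3-C2 and C1-C9 each rise to a double bond, while C2-C1 and N5-C8 each drop to a single bond. The changed group sits on N5, next to C8, the atom that takes up H3; the group's own atoms gain and lose no bond. Each product is an uncharged diene with N5 on its end carbon C9. C8 is now a methyl group on N5, and N5 keeps its isopropyl group or 3-pyridyl ring.

The kind of energy and the level stay the same throughout: electronic energy, at B3LYP-D3(BJ)/def2-SVP; one set of geometries, from the gas phase, serves both media; no lower barrier is named where the two lie within 1.0 kcal/mol; for either member a barrier is the height above the reactant at its lowest located minimum. In the gas phase, the isopropyl member has a barrier of 3.4 kcal/mol and the 3-pyridyl member one of 2.3 kcal/mol, a gap of 1.1 kcal/mol with the 3-pyridyl member as the lower. In a conductor-like polarizable continuum model of toluene the calculation gives 3.6 kcal/mol for the isopropyl member and 2.3 kcal/mol for the 3-pyridyl member: the 3-pyridyl member has the lower barrier, by 1.3 kcal/mol. Set against the gas phase, the conductor-like model of toluene moves the isopropyl member's barrier by +0.2 kcal/mol and the 3-pyridyl member's by 0.0 kcal/mol; with its sign, as the 3-pyridyl member's barrier less the isopropyl member's, the gap reads -1.1 kcal/mol and then -1.3 kcal/mol: a move of 0.2 kcal/mol. Across 80 counted pairs of 81 reactions in this class, a gap moves by 0.2 kcal/mol in the median where a barrier moves by 0.2 kcal/mol (sizes alone), and by 0.3 kcal/mol or less in eight pairs of ten; where the gap is called in the gas phase, in 42 pairs, the order holds in the conductor-like model of toluene in 41, turns in none and is too close to call in 1; this pair is one of those counted. Where a further pair of the class comes in, the gap in the gas phase stands for the gap in the conductor-like model of toluene, give or take 0.3 kcal/mol in eight cases of ten; a barrier's own median move, 0.2 kcal/mol, does not exceed a gap's 0.2 kcal/mol; these numbers leave aside how near the continuum model comes to the truth. This pair's gap moves by 0.2 kcal/mol, within the allowance of 0.3 kcal/mol; the 3-pyridyl member has the lower barrier in the gas phase and in the conductor-like model of toluene alike: the order holds.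

How often such an estimate holds was counted on some computed cases of the class; for further cases it may hold less often.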